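At first sight the forecaster thought of a nitrone facing a terminal alkyne. The reaction as drawn is `CC[N+:8](=[CH2:3])[O-:4].COC(=O)C[C:2]#[CH:9]>>CC[N:8]1[CH2:3][C:2](CC(=O)OC)=[CH:9][O:4]1`. As drawn, from left to right, this step is a 1,3-dipolar cycloaddition of a nitrone to an alkyne. Partner A is `[CH2:3]=[N+:8]([O-:4])CC`, which bears C3, O4 and N8, and partner B is `[CH:9]#[C:2]CC(=O)OC`, which bears C2 and C9.

In partner A, C3 is doubly bonded to N8, and N8 also carries an ethyl group and O4, with a formal positive charge on N8 and a formal negative charge on O4. In partner B, C2 and C9 share the triple bond; C9 is the terminal carbon, and C2 carries a methylene group with the methyl ester on it. Two bonds form, C3-C2 and O4-C9, and they close a five-membered ring of C3, C2, C9, O4 and N8. C3-N8 drops to a single bond, and C2-C9 drops to a double bond. The ethyl group stays on N8, and the side chain with the ester stays on C2.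

The forecaster reasoned that the methylene group kept the ester from conjugating with the triple bond. The forecaster judged the alkyne to be only weakly activated. The nitrone was thought to bring no strong bias to the pairing. The forecaster expected a moderate barrier from these two partners. The forecaster assumed a concerted path with the two bonds forming unevenly. The forecaster reasoned that the nitrone carbon was the more reactive end of the dipole. C3-C2 should therefore be the more advanced forming bond, and O4-C9 should stay the longer one. Both should remain distant from their final lengths, and the alkyne should bend only modestly. The forecaster concluded that the transition state would be early.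

What does the saddle point look like? The calculation locates it with a single imaginary frequency of 428i cm-1, and the reacting atoms form a ring of five atoms there. The path runs in one stage. The carbon end of the new ring has C3-C2 at 2.19 Å at the transition state. The forecast of 2.22 Å for C3-C2 proved 0.03 Å too long, which counts as a hit. The oxygen end has O4-C9 at 2.10 Å. The forecast of 2.40 Å for O4-C9 proved 0.30 Å too long. The finished ring has C3-C2 at 1.51 Å at the product end of the path and O4-C9 at 1.36 Å. In the motion across the saddle point, of the stretching of the two forming bonds in the imaginary mode, C3-C2 makes up 64%.

How far has the bonding changed at this point? By bond order is meant the Wiberg bond order in the IAO basis, by charge the IAO charge, at B3LYP-D3(BJ)/def2-SVP. The new ring bonds stand at a bond order of 0.34 for C3-C2 at the transition state and a bond order of 0.33 for O4-C9. The bonds brought in by the partners carry a bond order of 1.41 for C3-N8, a bond order of 2.49 for C2-C9 and a bond order of 1.23 for N8-O4. C3-C2 has covered 34% of the way to its product bond order, and O4-C9 has covered 30% of the way to its product bond order. The two forming bonds have made 32% of their change in bond order on average. At the transition state, C3-C2 and O4-C9 are about equally far along. As for the place of the saddle point on the path, the blind forecast that the transition state would be early holds: this is an early transition state.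

How much electron density passes between the partners? For the frontier orbitals, the gap from the HOMO of partner B to the LUMO of partner A at B3LYP-D3(BJ)/def2-SVP, 6.8 eV, is larger than the gap from the HOMO of partner A to the LUMO of partner B at B3LYP-D3(BJ)/def2-SVP, 6.2 eV. Partner A has given up 0.05 e of charge at the transition state, and partner B has taken up 0.05 e of charge at the transition state.

The energies come last. The level is M06-2X/def2-TZVP//B3LYP-D3(BJ)/def2-SVP in the gas phase, the energies are given in electronic energy and a barrier is counted from the complex of the two partners, unless something else is named. For the whole step the calculation gives a reaction energy of -42.0 kcal/mol at M06-2X/def2-TZVP//B3LYP-D3(BJ)/def2-SVP in the gas phase, in electronic energy, between the minima at the two ends of the path. How high is the climb to the saddle point? Level after level on the same structures (the saddle point and the minima on both sides, from B3LYP-D3(BJ)/def2-SVP), the barrier in electronic energy above the complex of the two partners in the gas phase reads 15.6 kcal/mol at B3LYP-D3(BJ)/def2-SVP, 18.3 kcal/mol at B3LYP-D3(BJ)/def2-TZVP, 19.2 kcal/mol at M06-2X/6-311+G(d,p), 16.0 kcal/mol at PBE0-D3(BJ)/def2-TZVP and 19.9 kcal/mol at M06-2X/def2-TZVP. The blind forecast of 16.5 kcal/mol for the barrier in electronic energy above the complex of the two partners at M06-2X/def2-TZVP//B3LYP-D3(BJ)/def2-SVP in the gas phase proved 3.4 kcal/mol too low.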